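`c1ccc(-[n:9]2[n:7][cH:1][n:2][n:5]2)cc1`

The reactant is a ring of five atoms, four of them nitrogen and one carbon, and one ring nitrogen bears a phenyl group. That nitrogen is N9, with N7 and N5 as its neighbours in the ring. C1 carries the ring's single hydrogen and stands between N7 and N2, and N2 is joined to N5. The step as drawn is `c1ccc(-[n:9]2[n:7][cH:1][n:2][n:5]2)cc1>>c1ccc([N-:9][N+:7]#[CH:1])cc1.[N:2]#[N:5]`. As drawn, from left to right, this step is a loss of dinitrogen from a 2-substituted tetrazole to a nitrile imine.

What changes in the drawing? C1-N2 and N9-N5 break, and N2 and N5 leave as dinitrogen. The phenyl group stays on N9, which carries a formal negative charge in the product. N7 carries a formal positive charge there and a triple bond to C1, which keeps its hydrogen.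

What should the climb cost? The forecaster reasoned that the ring would give up its stabilization as two sigma bonds break at once. The forecaster assumed that the triple bond of the departing dinitrogen would already be partly present in the ring and would offset the breaking. It thought the phenyl group would help by delocalizing the negative charge developing on N9.

And what should the overall balance be? The forecaster reasoned that losing the ring stabilization and creating a charge-separated dipole would be costly. It expected the release of dinitrogen and the conjugation of N9 with the phenyl ring to recover part of that cost. The forecaster concluded that the step should remain uphill in electronic energy.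

How high is the saddle point? Unless the sentence names something else, read every energy as electronic energy at ωB97M-V/def2-TZVP on geometries from B3LYP-D3(BJ)/def2-SVP in the gas phase and every barrier as measured from the reactant at its lowest located minimum. The calculation finds a barrier of 48.4 kcal/mol above the reactant at its lowest located minimum, in electronic energy at ωB97M-V/def2-TZVP//B3LYP-D3(BJ)/def2-SVP in the gas phase. The blind forecast of 42.0 kcal/mol for the barrier in electronic energy above the reactant at its lowest located minimum at ωB97M-V/def2-TZVP//B3LYP-D3(BJ)/def2-SVP in the gas phase turned out 6.4 kcal/mol too low.

Does the kind of energy move that number? Zero-point energy is the vibrational energy that a molecule keeps even at absolute zero. With that term in place, the climb comes out as a barrier of 44.3 kcal/mol above the reactant at its lowest located minimum, in electronic energy with zero-point energy at ωB97M-V/def2-TZVP//B3LYP-D3(BJ)/def2-SVP in the gas phase. Enthalpy gives a barrier of 45.0 kcal/mol above the reactant at its lowest located minimum, in enthalpy at ωB97M-V/def2-TZVP//B3LYP-D3(BJ)/def2-SVP in the gas phase. The next entry is a barrier of 43.3 kcal/mol above the reactant at its lowest located minimum, in free energy (harmonic, 1 atm) at ωB97M-V/def2-TZVP//B3LYP-D3(BJ)/def2-SVP in the gas phase. Treating the low modes separately yields a barrier of 43.5 kcal/mol above the reactant at its lowest located minimum, in free energy (low modes after Grimme, 1 atm) at ωB97M-V/def2-TZVP//B3LYP-D3(BJ)/def2-SVP in the gas phase. The other standard state brings a barrier of 43.3 kcal/mol above the reactant at its lowest located minimum, in free energy (harmonic, 1 M) at ωB97M-V/def2-TZVP//B3LYP-D3(BJ)/def2-SVP in the gas phase. With the low modes treated in the same way, it brings a barrier of 43.5 kcal/mol above the reactant at its lowest located minimum, in free energy (low modes after Grimme, 1 M) at ωB97M-V/def2-TZVP//B3LYP-D3(BJ)/def2-SVP in the gas phase.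

What of the starting point of the count? The path has one of its own, and the climb along it comes out as a barrier of 48.4 kcal/mol above the minimum at the reactant end of the path, in electronic energy at ωB97M-V/def2-TZVP//B3LYP-D3(BJ)/def2-SVP in the gas phase.

Where does the step lead? The step has a reaction energy that comes to 20.6 kcal/mol between the minima at the two ends of the path, in electronic energy at ωB97M-V/def2-TZVP//B3LYP-D3(BJ)/def2-SVP in the gas phase. The calculation also holds a reaction energy that comes to 19.1 kcal/mol between the minima at the two ends of the path, in electronic energy at B3LYP-D3(BJ)/def2-SVP in the gas phase. The count ends with a reaction energy that comes to 22.2 kcal/mol between the separate, relaxed molecules of the two sides, in electronic energy at ωB97M-V/def2-TZVP//B3LYP-D3(BJ)/def2-SVP in the gas phase. The blind forecast of 18.0 kcal/mol for the reaction energy in electronic energy between the separate, relaxed molecules of the two sides at ωB97M-V/def2-TZVP//B3LYP-D3(BJ)/def2-SVP in the gas phase turned out 4.2 kcal/mol too low.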